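Study notes, one step, structures as drawn: `CS[C:1](=[S:6])[O:3][C@H:4](C(F)(F)F)[CH2:2][N+](=O)[O-]>>CS[C:1]([SH:6])=[O:3].O=[N+]([O-])/[CH:2]=[CH:4]/C(F)(F)F`. The step drawn here, read from left to right, is a Chugaev elimination.

H2-S6 has to form, while H2-C2 and C4-O3 have to break: one new bond, two lost. H2 passes from C2 to S6. The reactant `CS[C:1](=[S:6])[O:3][C@@H:4]([CH2:2][N+](=O)[O-])C(F)(F)F` is a xanthate ester. C1 carries a methylthio group, a double bond to S6 and a single bond to O3, and O3 links it to C4. C4 is a stereocentre with one hydrogen and a trifluoromethyl group, and it is bonded to C2. C2 is a methylene carbon bearing a nitro group, and H2 is one of its two hydrogens. The product side has two molecules. In `CS[C:1](=[O:3])[SH:6]`, O3-C1 rises to a double bond and C1-S6 drops to a single bond, and S6 ends in H2 as a thiol sulfur, with the methylthio group on C1. The other product, `O=[N+]([O-])/[CH:2]=[CH:4]/C(F)(F)F`, is a nitroalkene: C2-C4 rises to a double bond, with the nitro group on C2 and the trifluoromethyl group on C4, trans as drawn. At the transition state the reacting atoms form a ring of six atoms.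

Each reaction energy is taken between the separate, relaxed molecules of the two sides; the energies are electronic, in the gas phase; the two levels differ in how the energy is computed, not in the structures: the geometries are those of B3LYP-D3(BJ)/def2-SVP. For this step the calculation gives a reaction energy of 13.9 kcal/mol at M06-2X/def2-TZVP and of 12.7 kcal/mol at ωB97M-V/def2-TZVP, a shift of -1.2 kcal/mol. Over 224 counted steps of this class, shifts run from -1.3 kcal/mol to -0.3 kcal/mol in eight cases of ten, with a median of -0.8 kcal/mol; this step is among those counted and lies inside that span. On a further step of the class, the class's rule gives that step's reaction energy at ωB97M-V/def2-TZVP as the one at M06-2X/def2-TZVP less 0.8 kcal/mol, usually to within 0.5 kcal/mol (how far that span reaches from its median); the margin is on the shift between the two levels alone, not on how accurate either level is; a margin of more than half the median (0.5 kcal/mol on 0.8 kcal/mol) leaves the sign of the shift settled in eight cases of ten and its size open between -1.3 kcal/mol and -0.3 kcal/mol: what carries over is which way, not how far. Applied to this step, the rule turns 13.9 kcal/mol into 13.1 kcal/mol (less 0.8 kcal/mol); the value computed at ωB97M-V/def2-TZVP is 12.7 kcal/mol, 0.4 kcal/mol away, inside the margin; taken over unchanged, the value at M06-2X/def2-TZVP would lie 1.2 kcal/mol from the one at ωB97M-V/def2-TZVP.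

How often such an estimate holds was counted on some computed cases of the class; for further cases it may hold less often.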